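The reaction as drawn is `CC[C:4]#[N+:9][CH2-:1].CS[C:8](C)=[CH2:2]>>CC[C:4]1=[N:9][CH2:1][C@@:8](C)(SC)[CH2:2]1`. On the left-hand species, C4 carries an ethyl group and is joined by a triple bond to N9, which bears a formal positive charge. N9 in turn holds C1, a methylene end with a formal negative charge. On the other partner, C8 carries a methyl group and a methylthio group and is joined by a double bond to C2, a methylene end with no substituent.

The step drawn here, read from left to right, is a 1,3-dipolar cycloaddition of a nitrile ylide to an alkene.

Each end of the one partner meets one end of the other. C4 meets the methylene end C2, and C1 meets C8, the carbon that holds the methyl and methylthio groups. Two bonds form, C4-C2 and C1-C8, and C2-C8 drops to a single bond. The molecule on the right of the arrow holds a five-membered ring and no formal charges. Three of its ring atoms, C4, N9 and C1, come from the left-hand species, and the other two, C2 and C8, come from the alkene. C4 keeps the ethyl group and is doubly bonded to N9, while C8 has the methyl group, the methylthio group and two ring neighbours.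

In what comes, unless something else is named, barriers are counted from the complex of the two partners and given in electronic energy, in the gas phase, at B3LYP-D3(BJ)/def2-SVP. Bond orders are Wiberg bond orders in the IAO basis.

Where does the transition state lie? 43% of the stretch of the path in which the bonds change lies before the transition state. The climb to that saddle point comes out as an 11.9 kcal/mol barrier at B3LYP-D3(BJ)/def2-SVP in the gas phase, in electronic energy, above the complex of the two partners. Beside it stands a 13.2 kcal/mol barrier at ωB97M-V/def2-TZVP//B3LYP-D3(BJ)/def2-SVP in the gas phase, in electronic energy, above the complex of the two partners.

How far have the bond changes come at that saddle point? Judged by how far the bond changes have come at the transition state, 23% on average (under 40% early, over 60% late), the transition state is early; the per cent of the stretch says where it lies on the way, which is another measure.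

Do C4-C2 and C1-C8 change together, or one after the other? Along the path C4-C2 and C1-C8 change together. The path has a single stage. C4-C2 and C1-C8 are about equally far along at the transition state. Bond by bond, C4-C2 reaches half of its change at 59% of the stretch of the path in which the bonds change, and C1-C8 reaches half of its change at 62% of that stretch.

Now the atoms themselves: look at C2 and its distance to C4, and at C8 and its distance to C1. 50% into the stretch of the path in which the bonds change, the electronic energy at B3LYP-D3(BJ)/def2-SVP in the gas phase stands at 11.3 kcal/mol above the complex of the two partners; C4-C2 is 2.29 Å long (bond order 0.34), C1-C8 is 2.48 Å long (0.28).

The same four atoms, C4, C2, C1 and C8, come up once again. 97% into that stretch the energy stands at -41.0 kcal/mol; C4-C2 is 1.71 Å long (bond order 0.93), C1-C8 is 1.74 Å long (0.90).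

From the point at 97% of that stretch the energy has 20.8 kcal/mol yet to fall to the minimum at the product end of the path. The step as a whole has a -61.8 kcal/mol reaction energy at B3LYP-D3(BJ)/def2-SVP in the gas phase, in electronic energy, between the minima at the two ends of the path. B3LYP-D3(BJ)/def2-SVP puts this step's reaction energy too high: on the same geometries ωB97M-V/def2-TZVP gives -70.2 kcal/mol.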